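Bonds to make and break, in `CC(=O)OC[SiH2:4][C:7](C)=[O:6]>>CC(=O)OC[SiH2:4][O:6][C:7]C`: Si4-O6 forms and Si4-C7 breaks.

The step drawn here, read from left to right, is a 1,2-shift of silicon from carbon to oxygen in an acylsilane.

The reactant is one neutral molecule: Si4 carries two hydrogens, an acetyl group bound through its carbonyl carbon C7, and a methylene whose other bond goes to the oxygen of an acetate ester. O6 is the carbonyl oxygen of that acetyl group, double-bonded to C7 and unattached to silicon. The product is again one neutral molecule, an isomer of the reactant, and it is a siloxycarbene: O6 links Si4 to C7. C7-O6 drops to a single bond. C7 stands as a carbene carbon with two bonds, no hydrogen and no formal charge as drawn. Si4 has four bonds on each side, with O6 where C7 was.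

For both reaction energies the reactant side's energy is taken off the product side's: a difference between the reactant and the product, each at its lowest located minimum; geometries, harmonic frequencies and energies are all computed at B3LYP-D3(BJ)/def2-SVP in the gas phase; the class is one in which one molecule becomes another; free energies are for ideal gases at 298.15 K, each species at 1 atm. The correction of this step is -0.3 kcal/mol: its reaction energy is 30.3 kcal/mol in electronic energy and 30.0 kcal/mol in free energy. This correction is made of -0.4 kcal/mol in zero-point energy and thermal enthalpy and +0.1 kcal/mol in the entropy term. Whatever the class, over 14,077 computed steps in which one molecule becomes another, the largest with 26 non-hydrogen atoms, the median of the corrections is 0.0 kcal/mol and four in five fall between -1.7 kcal/mol and +2.8 kcal/mol; where no class is known, nothing is added to the electronic reaction energy; keep a margin of 2.8 kcal/mol. -0.8 kcal/mol is the median correction of 105 counted steps of this one class; four in five of them lie from -1.5 kcal/mol to -0.1 kcal/mol; this step's own correction lies inside that range. For a further step of the class: take 0.8 kcal/mol off its electronic reaction energy to obtain the one in free energy; margin 0.7 kcal/mol (how far that range reaches from its median); such a margin covers the correction alone and says nothing of how accurate either reaction energy is. On this step the coarser rule adds nothing: 30.3 kcal/mol against 30.0 kcal/mol computed, 0.3 kcal/mol apart, inside the coarser rule's margin of 2.8 kcal/mol. With the class's median instead, 30.3 kcal/mol less 0.8 kcal/mol makes 29.5 kcal/mol, 0.5 kcal/mol away from the computed 30.0 kcal/mol, inside the class's margin of 0.7 kcal/mol; of the two the rule by the count of molecules lands nearer.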